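Bonds to break and remake in `O=[S:3]1(=O)[CH2:4][CH:5]=[CH:1][C@@H:9]1c1ccc(Cl)cc1>>O=[S:3]=O.Clc1ccc(/[CH:9]=[CH:1]\[CH:5]=[CH2:4])cc1`: C4-S3 and C9-S3 break, C4-C5 and C1-C9 each rise to a double bond, and C5-C1 drops to a single bond. As drawn, from left to right, this step is a cheletropic loss of sulfur dioxide from a 3-sulfolene to a diene.

The reactant is a five-membered ring of one sulfur and four carbons, read around as S3, C4, C5, C1, C9 and back to S3. S3 carries two doubly bonded oxygens and has two ring bonds, one to C4 and one to C9. C4 and C9 are the two ring carbons attached to sulfur; C5 and C1 have no bond to sulfur and are joined to each other by the only double bond of the ring. C4 is a methylene carbon with two hydrogens. C5 and C1 carry one hydrogen each. C9 carries one hydrogen and a para-chlorophenyl group, and it is the one stereocentre as drawn. The chlorine stands para to the point where the benzene ring is attached to C9, and no bond of the benzene ring changes. Neither oxygen is part of a bond change, and no hydrogen changes its carbon.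

On the right stand two molecules. Sulfur dioxide is S3 with its two oxygens and no carbon attached. The other molecule is an open chain with no sulfur in it: its new double bonds are C4-C5, with a methylene end at C4, and C1-C9, with the para-chlorophenyl group on C9, drawn cis to C5. C9 is no longer a stereocentre.

B3LYP-D3(BJ)/def2-SVP, gas phase, for energies, geometries and harmonic frequencies alike; in this class one molecule passes through the saddle point, and both barriers count from the reactant at its lowest located minimum. Zero-point energy is what a molecule's vibrations keep at absolute zero; a barrier takes in its change from starting point to saddle point. A correction of -1.8 kcal/mol leads from 19.1 kcal/mol in electronic energy to 17.3 kcal/mol with zero-point energy. 488 reactions of the class are counted: their median correction is -2.0 kcal/mol, and four of five run from -2.2 kcal/mol to -1.7 kcal/mol. What to try on a further reaction of the class: take off 2.0 kcal/mol, allow a margin of 0.3 kcal/mol; at least four cases in five stayed inside that. What the median correction gives here, 17.1 kcal/mol, misses the computed 17.3 kcal/mol by 0.2 kcal/mol: inside the margin.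

How often such an estimate holds was counted on some computed cases of the class; for further cases it may hold less often.

On the same geometries the more reliable ωB97M-V/def2-TZVP gives this step an electronic barrier of 34.4 kcal/mol.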